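Begin with what lay in front of the forecaster: the structures, the bonds that change, the level and the medium, and no number from the calculation. You have the same drawing in front of you now: `CO[c:2]1[cH:6][cH:9]o[cH:8]1.C/[N:3]=[CH:4]/c1ccoc1>>CO[C:2]1=[CH:6][C@@H:9]2O[C@H:8]1[N:3](C)[C@@H:4]2c1ccoc1`.

The step drawn here, read from left to right, is a hetero-Diels-Alder reaction of a diene with a heterodienophile. Partner A is `CO[c:2]1[cH:6][cH:9]o[cH:8]1`, which bears C2, C6, C8 and C9, and partner B is `C/[N:3]=[CH:4]/c1ccoc1`, which bears N3 and C4.

What can you read off the drawing? Walk round the five-membered ring of partner A: C2 bears the methoxy group, C6 comes next, then C9, then the ring oxygen, then C8, which closes the ring back to C2. Partner B has a double bond between N3 and C4. Its nitrogen bears a methyl group, and C4 bears a second furan ring. Two bonds form, C9-C4 and C8-N3. Each of them joins a ring carbon next to the oxygen of partner A to one end of that double bond. C4-N3, C9-C6 and C2-C8 drop to single bonds, and C6-C2 rises to a double bond. In the product the oxygen bridges C8 and C9, and a new ring holds N3 and C4.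

What would you reason from this alone? The forecaster reasoned that the methoxy group and the ring oxygen push electron density into partner A. It expected partner B to be only mildly electron-poor, with C4 as its electrophilic site. It mistakenly reasoned that the best orbital match should then lie between C9 and C4, though the methoxy group makes C8, not C9, the more nucleophilic end of the diene. The lone pair on N3 should resist approach. The forecaster argued that partner A must give up the stabilisation of its ring and that partner B is not strongly activated. It judged the barrier from those two costs. The forecaster expected C9-C4 to be partly formed at an ordinary distance for a forming bond. The forecaster expected C8-N3 to stay long, and it reasoned that C8 is a poor match for nitrogen. The forecaster concluded from both partial bonds that the transition state should be central.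

Now open the calculation. How does the path run? The path runs in one stage.

How high is the climb? The setting, unless another is named: electronic energy with zero-point energy, PBE0-D3(BJ)/def2-TZVP//B3LYP-D3(BJ)/def2-SVP, the gas phase, with a barrier measured from the separated molecules. One set of structures, the saddle point and the minima on both sides as optimised at B3LYP-D3(BJ)/def2-SVP, gives a barrier in electronic energy with zero-point energy above the separated molecules in the gas phase of 26.5 kcal/mol at B3LYP-D3(BJ)/def2-SVP, 22.9 kcal/mol at PBE0-D3(BJ)/def2-SVP, 28.2 kcal/mol at ωB97X-D/def2-SVP, 32.8 kcal/mol at ωB97X-D/def2-TZVP and 26.8 kcal/mol at PBE0-D3(BJ)/def2-TZVP. The blind forecast of 25.0 kcal/mol for the barrier in electronic energy with zero-point energy above the separated molecules at PBE0-D3(BJ)/def2-TZVP//B3LYP-D3(BJ)/def2-SVP in the gas phase was 1.8 kcal/mol too low, which counts as a hit.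

And the balance of the whole step? The two sides are separated by a reaction energy of -3.2 kcal/mol at PBE0-D3(BJ)/def2-TZVP//B3LYP-D3(BJ)/def2-SVP in the gas phase, in electronic energy with zero-point energy, between the separate, relaxed molecules of the two sides.

Does a continuum medium move the climb? At B3LYP-D3(BJ)/def2-SVP, in electronic energy, a conductor-like polarizable continuum model of acetonitrile in place of the gas phase raises the barrier, counted from the separated molecules, by 1.9 kcal/mol. At B3LYP-D3(BJ)/def2-SVP, in electronic energy, the SMD (solvation model based on density) continuum model of acetonitrile in place of the gas phase raises the barrier, counted from the separated molecules, by 1.3 kcal/mol. At B3LYP-D3(BJ)/def2-SVP, in electronic energy, the SMD (solvation model based on density) continuum model of toluene in place of the gas phase moves the barrier, counted from the separated molecules, by 0.9 kcal/mol: the two values count as about the same.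

Turn now to the geometry of the saddle point, and take the new carbon-carbon bond. The optimised structure has C9-C4 measuring 2.23 Å at the transition state. The forecast of 2.15 Å for C9-C4 was 0.08 Å too short, which counts as a hit.

The new carbon-nitrogen bond shows C8-N3 measuring 1.88 Å. The forecast of 2.45 Å for C8-N3 was 0.57 Å too long.

Where do these two bonds finish? You find C9-C4 measuring 1.58 Å at the product end of the path and C8-N3 measuring 1.48 Å.

Which way does charge flow between the partners? Start with the frontier orbitals. Partner A has the HOMO of partner A at -5.8 eV at B3LYP-D3(BJ)/def2-SVP and the LUMO of partner A at 0.3 eV at B3LYP-D3(BJ)/def2-SVP. Partner B has the HOMO of partner B at -6.3 eV at B3LYP-D3(BJ)/def2-SVP and the LUMO of partner B at -1.0 eV at B3LYP-D3(BJ)/def2-SVP. The gap from the HOMO of partner B to the LUMO of partner A at B3LYP-D3(BJ)/def2-SVP, 6.6 eV, is larger than the gap from the HOMO of partner A to the LUMO of partner B at B3LYP-D3(BJ)/def2-SVP, 4.8 eV.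

The bond orders are of Wiberg's kind, in the IAO basis and the charges are IAO charges, at B3LYP-D3(BJ)/def2-SVP. Partner A has given up 0.16 e of charge at the transition state, and partner B has taken up 0.16 e of charge at the transition state.

Now go through the four atoms of the forming bonds one by one, each at both points of the path. C8 carries -0.04 e on C8 at the reactant end of the path and 0.11 e on C8 at the transition state. C4 carries 0.03 e on C4 at the reactant end of the path and -0.05 e on C4 at the transition state. N3 carries -0.27 e on N3 at the reactant end of the path and -0.29 e on N3 at the transition state. C9 carries 0.02 e on C9 at the reactant end of the path and 0.02 e on C9 at the transition state.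

And the bonds themselves? The ring of partner A shows a C6-C2 bond order of 1.51, a C9-C6 bond order of 1.25 and a C2-C8 bond order of 1.16. In partner B the old double bond shows a C4-N3 bond order of 1.35.

What about the two forming bonds? The bond order of C9-C4 at the transition state, 0.40, is smaller than that of C8-N3, 0.53. C9-C4 has covered 43% of the way to its product bond order at the transition state, and C8-N3 has covered 55% of the way to its product bond order. On average the two forming bonds stand at 49% of their change in bond order. The blind forecast that the transition state would be central holds: the saddle point is central.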